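You asked: what separates the methyl member of this ring-forming reaction from the hydrogen member, and which other quantity changes along with the barrier?

Let us put those two side by side and read them slowly. The methyl member is drawn as `C[C:7]#[N+:2][S-:5].c1coc([CH:6]=[O:1])n1>>C[C:7]1=[N:2][S:5][C@H:6](c2ncco2)[O:1]1`, and the hydrogen member as `[CH:7]#[N+:2][S-:5].c1coc([CH:6]=[O:1])n1>>c1coc([C@@H:6]2[S:5][N:2]=[CH:7][O:1]2)n1`. Take your time over the labels, for they mean the same atoms in both drawings and in the two members still to come. One partner is a chain of three atoms, C7, N2 and S5, with a formal positive charge on N2 and a formal negative charge on S5. The other partner is `[O:1]=[CH:6]c1ncco1`, in which C6 is doubly bonded to O1 and also attached to a five-membered ring. That partner is the same in every member.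

Now the bond changes, which all four members share. C7-O1 forms. S5-C6 forms. O1-C6 drops to a single bond. As drawn, C7-N2 is a triple bond on the left of the arrow and a double bond on the right. Each end of the chain joins one atom of the carbonyl group, and the product contains a new five-membered ring of carbon, nitrogen, sulfur, carbon and oxygen. Reading around it gives C7, N2, S5, C6, O1, and back to C7. The ring already attached to C6 is drawn unchanged on both sides.

What differs, then? Only the group on C7. In the hydrogen member that position bears a single hydrogen atom, and in the methyl member it bears a carbon with three hydrogen atoms. The other two members start from `FC(F)[C:7]#[N+:2][S-:5]`, the difluoromethyl member, and `FC(F)(F)[C:7]#[N+:2][S-:5]`, the trifluoromethyl member, with two and three fluorine atoms on the carbon attached to C7. The varied group sits directly on C7, one of the two atoms of the chain that receive a new bond, and it connects to S5 only through C7 and N2. As drawn, the members can be grouped in two ways. Three of them place a carbon on C7 and one places a hydrogen there. Two of them carry fluorine and two carry none.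

That leaves several open questions. How high is each barrier? Does the reaction energy go with it? How far have the two new bonds come at the transition state, and how evenly?

Begin with the energies, and with one convention for all of them: unless the sentence names something else, read every energy as electronic energy at ωB97M-V/def2-TZVP on geometries from B3LYP-D3(BJ)/def2-SVP in the gas phase and every barrier as measured from the separated molecules. With that agreed, we can lay the four members out in a line. In rising order of the barrier in electronic energy above the separated molecules at ωB97M-V/def2-TZVP//B3LYP-D3(BJ)/def2-SVP in the gas phase: the methyl member, 0.9 kcal/mol; the difluoromethyl member, 2.0 kcal/mol, and the trifluoromethyl member, 2.8 kcal/mol, about the same; the hydrogen member, 4.5 kcal/mol. The series covers a range of 3.6 kcal/mol between the lowest and the highest value of the barrier in electronic energy above the separated molecules at ωB97M-V/def2-TZVP//B3LYP-D3(BJ)/def2-SVP in the gas phase in the series.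

Now the reaction energies, taken one member at a time, each for the whole ring closure. The calculation gives a reaction energy of -47.1 kcal/mol in electronic energy between the separate, relaxed molecules of the two sides at ωB97M-V/def2-TZVP//B3LYP-D3(BJ)/def2-SVP in the gas phase for the trifluoromethyl member. Beside it stands a reaction energy of -41.9 kcal/mol in electronic energy between the separate, relaxed molecules of the two sides at ωB97M-V/def2-TZVP//B3LYP-D3(BJ)/def2-SVP in the gas phase for the hydrogen member. Next comes a reaction energy of -46.1 kcal/mol in electronic energy between the separate, relaxed molecules of the two sides at ωB97M-V/def2-TZVP//B3LYP-D3(BJ)/def2-SVP in the gas phase for the difluoromethyl member. The remaining member has a reaction energy of -40.8 kcal/mol in electronic energy between the separate, relaxed molecules of the two sides at ωB97M-V/def2-TZVP//B3LYP-D3(BJ)/def2-SVP in the gas phase for the methyl member. Does the reaction energy go along with the barrier here?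

Among the four members, in three of the five pairs that differ in both, the lower barrier in electronic energy above the separated molecules at ωB97M-V/def2-TZVP//B3LYP-D3(BJ)/def2-SVP in the gas phase goes with the higher reaction energy between the separate, relaxed molecules of the two sides, in the other two with the lower: the two do not go one way together.

Next, the transition state itself: how far have the two new bonds come there? Bond orders give us a way to follow that, and bond orders are Wiberg bond orders in the IAO basis, at B3LYP-D3(BJ)/def2-SVP. As a position on the path, the transition state is early in all four members. Averages over the two new bonds make a good place to start: on average the two forming bonds stand at 30% of their change in bond order at the transition state of the trifluoromethyl member, and on average the two forming bonds stand at 31% of their change in bond order at the transition state of the hydrogen member. The remaining two read in the same way: on average the two forming bonds stand at 32% of their change in bond order at the transition state of the difluoromethyl member, and on average the two forming bonds stand at 34% of their change in bond order at the transition state of the methyl member.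

An average can hide what each bond is doing, so open one up. Bond by bond, C7-O1 has covered 31% of the way to its product bond order, and S5-C6 has covered 36% of the way to its product bond order. The calculation also compares the two bonds directly in the other members. At the transition state of the trifluoromethyl member, C7-O1 and S5-C6 are about equally far along. Likewise, at the transition state of the hydrogen member, S5-C6 and C7-O1 are about equally far along, and S5-C6 and C7-O1 are about equally far along at the transition state of the difluoromethyl member.

One quantity remains for your question: how evenly do the two new bonds change in each member? The calculation reports a synchronicity of 0.97 at the transition state of the trifluoromethyl member and a synchronicity of 0.96 at the transition state of the hydrogen member. Beside these stand a synchronicity of 0.99 at the transition state of the difluoromethyl member and a synchronicity of 0.93 at the transition state of the methyl member.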